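`C=CC[N+:8](=[CH2:6])[O-:9].C[C:4]#[CH:5]>>C=CC[N:8]1[CH2:6][C:4](C)=[CH:5][O:9]1`

`C=CC[N+:8](=[CH2:6])[O-:9].c1cncc([C:4]#[CH:5])c1>>C=CC[N:8]1[CH2:6][C:4](c2cccnc2)=[CH:5][O:9]1`

The two reactions drawn here belong to one class: read from left to right, each is a 1,3-dipolar cycloaddition of a nitrone to an alkyne.

One group differs between the two: the methyl member has a methyl group on C4 of the alkyne, and the 3-pyridyl member has a 3-pyridyl group there, a pyridine ring joined through the carbon meta to its ring nitrogen. The rest of the drawing is shared. The nitrone is one molecule in both: N8 bears a formal positive charge and an allyl group, O9 bears a formal negative charge, and C6 is a methylene end double-bonded to N8. Each alkyne is terminal, with the hydrogen on C5. In both members two new bonds form, C6-C4 and O9-C5, and no bond is drawn as breaking. C6-N8 drops to a single bond, and C4-C5 drops to a double bond. So the varied group sits directly on a reacting atom: C4 gains a bond to C6. Each product is a five-membered ring of N8, C6, C4, C5 and O9, with N8 bonded to O9 and C4-C5 as the ring's double bond. It carries no formal charges, and the allyl group stays on N8 with its own double bond untouched.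

The barriers are given at B3LYP-D3(BJ)/def2-SVP, in the gas phase, all of them; for either member a barrier is the height above the separated molecules; no structure is optimised anew for the other kind of energy: geometries and harmonic frequencies are those of B3LYP-D3(BJ)/def2-SVP; at 1.0 kcal/mol or less a gap counts as too close to call; the free energies are for 298.15 K, each molecule taken as an ideal gas at 1 atm; two freely moving molecules have become one body at the saddle point, which trades translation and rotation for vibration, and the free energy counts this trade where the electronic energy does not.

In electronic energy the barrier is 10.3 kcal/mol for the methyl member and 8.0 kcal/mol for the 3-pyridyl member; between the two lies a gap of 2.3 kcal/mol, the 3-pyridyl member being the lower.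

For the methyl member the barrier in free energy is 22.9 kcal/mol, for the 3-pyridyl member it is 21.3 kcal/mol: the two lie 1.6 kcal/mol apart, and the 3-pyridyl member has the lower barrier.

The change from electronic energy to free energy moves the methyl member's barrier by +12.6 kcal/mol and the 3-pyridyl member's by +13.3 kcal/mol: the gap (the 3-pyridyl member's barrier less the methyl member's) goes from -2.3 kcal/mol to -1.6 kcal/mol and so moves by 0.7 kcal/mol.

For the 264 pairs counted in this class, which 272 reactions make up, a gap moves by 0.5 kcal/mol in the median where a barrier moves by 13.4 kcal/mol (sizes alone), and by 0.9 kcal/mol or less in eight pairs of ten; among the 181 pairs with a called gap in electronic energy the order is the same in free energy for 162, the other way round for none and too close to call for 19; this pair is one of those counted.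

When a further pair of the class is taken up, the gap in free energy is usually found within 0.9 kcal/mol of the gap in electronic energy; a single barrier is another matter: its median move, 13.4 kcal/mol, is at least twice the gap's, 0.5 kcal/mol; how true the harmonic treatment is lies outside these numbers.

The gap of this pair moves by 0.7 kcal/mol, which lies within the 0.9 kcal/mol that covers eight cases of ten; the pair's order holds: the 3-pyridyl member has the lower barrier in electronic energy and in free energy.

How often such an estimate holds was counted on some computed cases of the class; for further cases it may hold less often.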